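For the step `c1ccc([C:3]2=[CH:1][CH:4]=[CH:5][C@H:9]2[SiH3:7])nc1>>c1ccc([C@@:3]2([SiH3:7])[CH:9]=[CH:5][CH:4]=[CH:1]2)nc1`, how high is the barrier, and how far does its number differ from one level to the next?

Both sides hold a five-membered carbon ring with a pyridine ring attached. On the left, the silyl group sits on C9, which also carries one hydrogen. Next to C9 stands C3, which bears the pyridine ring. C1, C4 and C5 each carry one hydrogen, and the drawing has C3 double-bonded to C1 and C4 double-bonded to C5. On the right, C3 bears both the silyl group and the pyridine ring, while C9 keeps its hydrogen.

As drawn, from left to right, this step is a [1,5]-sigmatropic shift of a silyl group around a cyclopentadiene ring.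

The new bond Si7-C3 forms and Si7-C9 breaks. Inside the ring, C9-C5 rises to a double bond, C1-C4 rises to a double bond, C3-C1 drops to a single bond and C4-C5 drops to a single bond.

The saddle point and the minima on both sides were optimised at B3LYP-D3(BJ)/def2-SVP, and each other level named here is a single point on those geometries. What barrier and reaction energy belong to the level of the geometries? What does each other level give, and how far does its barrier stand from that figure?

To begin, the level is B3LYP-D3(BJ)/def2-SVP in the gas phase and the energies are given in electronic energy, unless something else is named; a barrier is counted from the reactant at its lowest located minimum. The calculation finds an 18.1 kcal/mol barrier in electronic energy above the reactant at its lowest located minimum at B3LYP-D3(BJ)/def2-SVP in the gas phase. Between the two sides stands a reaction energy of 6.5 kcal/mol in electronic energy between the separate, relaxed molecules of the two sides at B3LYP-D3(BJ)/def2-SVP in the gas phase.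

Among the single points, take B3LYP/def2-SVP to start with. This step then costs an 18.9 kcal/mol barrier in electronic energy above the reactant at its lowest located minimum at B3LYP/def2-SVP//B3LYP-D3(BJ)/def2-SVP in the gas phase. The two sides come out with a reaction energy of 7.5 kcal/mol in electronic energy between the separate, relaxed molecules of the two sides at B3LYP/def2-SVP//B3LYP-D3(BJ)/def2-SVP in the gas phase. As for the shift, in electronic energy in the gas phase, the change from B3LYP-D3(BJ)/def2-SVP to B3LYP/def2-SVP//B3LYP-D3(BJ)/def2-SVP moves the barrier, counted from the reactant at its lowest located minimum, by 0.7 kcal/mol, which counts as about the same.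

Two other levels share that basis set. One of them yields a 15.6 kcal/mol barrier in electronic energy above the reactant at its lowest located minimum at PBE0-D3(BJ)/def2-SVP//B3LYP-D3(BJ)/def2-SVP in the gas phase. For the two sides it yields a reaction energy of 6.3 kcal/mol in electronic energy between the separate, relaxed molecules of the two sides at PBE0-D3(BJ)/def2-SVP//B3LYP-D3(BJ)/def2-SVP in the gas phase. The shift is plain here too: in electronic energy in the gas phase, the change from B3LYP-D3(BJ)/def2-SVP to PBE0-D3(BJ)/def2-SVP//B3LYP-D3(BJ)/def2-SVP lowers the barrier, counted from the reactant at its lowest located minimum, by 2.5 kcal/mol.

The other of the two gives the step a 17.5 kcal/mol barrier in electronic energy above the reactant at its lowest located minimum at ωB97X-D/def2-SVP//B3LYP-D3(BJ)/def2-SVP in the gas phase. Its figure for the two sides is a reaction energy of 5.4 kcal/mol in electronic energy between the separate, relaxed molecules of the two sides at ωB97X-D/def2-SVP//B3LYP-D3(BJ)/def2-SVP in the gas phase. Its shift reads in the same form: in electronic energy in the gas phase, the change from B3LYP-D3(BJ)/def2-SVP to ωB97X-D/def2-SVP//B3LYP-D3(BJ)/def2-SVP moves the barrier, counted from the reactant at its lowest located minimum, by 0.7 kcal/mol, which counts as about the same.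

The remaining level has a basis set of its own. There the saddle point lies at a 15.7 kcal/mol barrier in electronic energy above the reactant at its lowest located minimum at M06-2X/6-31G(d)//B3LYP-D3(BJ)/def2-SVP in the gas phase. The two sides stand at a reaction energy of 5.4 kcal/mol in electronic energy between the separate, relaxed molecules of the two sides at M06-2X/6-31G(d)//B3LYP-D3(BJ)/def2-SVP in the gas phase. For this last level, in electronic energy in the gas phase, the change from B3LYP-D3(BJ)/def2-SVP to M06-2X/6-31G(d)//B3LYP-D3(BJ)/def2-SVP lowers the barrier, counted from the reactant at its lowest located minimum, by 2.5 kcal/mol.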